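Bonds to make and break, labels as in `Oc1cc(O)c(Br)c(C/C=C\Cc2c(O)cc(Br)c(OC[CH:4]=[CH2:2])[c:7]2)c1Br>>Oc1cc(O)c(Br)c(C/C=C\Cc2c(O)cc(Br)c3[c:7]2[C@@H:4]([CH2:2])CO3)c1Br`: C4-C7 forms, and as drawn nothing breaks. C2-C4 becomes single. The drawing shows a five-membered ring closure by an aryl radical on an allyl group.

Reading the reactant: C7 is the radical carbon of its ring. One neighbour of C7 carries the allyl ether oxygen, and the other carries the chain that runs to the second ring. C4 is the inner carbon of the allyl double bond, C2 its terminal methylene. The new ring holds C7, C4, the methylene beside C4, the ether oxygen and the ring carbon bearing that oxygen. In the product C2 is a methylene radical bonded to C4. The second ring and the chain's double bond are drawn the same on both sides.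

Open questions: how close are C4 and C7 in the transition state? How much has C2-C4 stretched there? How high is the climb, and where does the step end?

The transition state has C4-C7 at 2.34 Å at the saddle and a C2-C4 distance of 1.34 Å in the transition state. On the reactant side the allyl double bond shows C2-C4 of length 1.32 Å at the path's reactant end. The product has a C4-C7 distance of 1.53 Å at the product end and a C2-C4 distance of 1.48 Å at the product end.

Now the energies: numbers mean gas-phase electronic energy, counted from the starting minimum. OrbMol v2 (a neural network potential) produced energies and coordinates. The climb comes out as a barrier of 2.1 kcal/mol. The step closes with a reaction energy that comes to -33.8 kcal/mol from the first minimum to the last. The path began from one initial conformer. The potential imitates ωB97M-V with def2-TZVPD.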